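`COC(=O)[C:9](C(C)=O)=[N+:6]=[N-:3].C1[CH:1]=[CH:5]1`

The bonds to be made and broken at C9, C1, N3 and C5 are read from the reaction as drawn: `COC(=O)[C:9](C(C)=O)=[N+:6]=[N-:3].C1[CH:1]=[CH:5]1>>COC(=O)[C@:9]1(C(C)=O)[N:6]=[N:3][C@@H:5]2C[C@H:1]12`. As drawn, from left to right, this step is a 1,3-dipolar cycloaddition of a diazo compound to an alkene. Two molecules stand on the left. In the diazo compound, the chain of C9, N6 and N3 carries a formal positive charge on N6 and a formal negative charge on N3. C9 bears a methyl ester group and an acetyl group, and it has no hydrogen. The alkene is cyclopropene, a three-membered carbon ring in which C1 and C5 are the doubly bonded atoms, each with one hydrogen, and the third ring atom is a methylene carbon. One molecule stands on the right, a fused bicycle. C9-C1 is a new bond, and N3-C5 is a new bond. C9-N6 drops to a single bond, and C1-C5 drops to a single bond. No pair of bonded atoms is parted in the drawing, and the product carries no formal charge on N6 or N3. The new five-membered ring runs through C9, N6, N3, C5 and C1, and it shares an edge with the three-membered ring. C9 ends with four single bonds, one of them to C1. C9, C5 and C1 are drawn as stereocentres with defined configuration. Everything here is at B3LYP-D3(BJ)/def2-SVP in the gas phase, the geometries and harmonic frequencies too; throughout this class two molecules become one; each reaction energy is the difference between the separate, relaxed molecules of the two sides: what the product side has, less what the reactant side has. This step's reaction energy: -46.2 kcal/mol in electronic energy, -41.4 kcal/mol with zero-point energy; the correction is +4.8 kcal/mol. The correction is a change in zero-point energy, the energy that every vibration keeps even at absolute zero: two molecules end as one, so free motion has turned into further vibrations, and the product side holds more zero-point energy. Whatever the class, over 22,029 computed steps in which two molecules become one, the largest with 28 non-hydrogen atoms, the correction has a median of +4.5 kcal/mol, and four in five lie between +3.4 kcal/mol and +5.6 kcal/mol; without a class to go by, the estimate is the electronic reaction energy plus 4.5 kcal/mol, give or take 1.1 kcal/mol. That margin comes from the classes counted, most of them cycloadditions, and holds less often outside them. Among 719 counted steps of this class the median correction is +4.9 kcal/mol; +4.1 kcal/mol to +5.6 kcal/mol holds four in five; this step lies inside that range. The reaction energy with zero-point energy of a further step of this class is estimated by its electronic reaction energy plus 4.9 kcal/mol, the margin being 0.8 kcal/mol (how far that range reaches from its median); the two margins come from how far the corrections scatter; the error of the level itself is in neither. This step by the coarser rule: -41.7 kcal/mol, against -41.4 kcal/mol from the calculation, a gap of 0.3 kcal/mol, inside that rule's margin of 1.1 kcal/mol. The class's rule, worked likewise: -46.2 kcal/mol plus 4.9 kcal/mol gives -41.3 kcal/mol, 0.1 kcal/mol from the computed -41.4 kcal/mol, inside the class's margin of 0.8 kcal/mol; here the class's rule comes nearer.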